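`C[c:7]1[n:2][cH:9][cH:5][n:10][n:1]1.CCO[C:4](C)=[CH2:8]>>CCO[C@:4]1(C)[C@H:5]2[CH:9]=[N:2][C@:7](C)([N:1]=[N:10]2)[CH2:8]1`

`C[c:7]1[n:2][cH:9][cH:5][n:10][n:1]1.C[C:4](C)=[CH2:8]>>C[C@:7]12[N:2]=[CH:9][C@H:5]([N:10]=[N:1]1)[C:4](C)(C)[CH2:8]2`

One class holds both reactions shown: taken from left to right as drawn, either one is a Diels-Alder reaction of an azine with an alkene or allene.

One swap separates the two: the ethoxy member has an ethoxy group on C4 where the methyl member has a methyl group. Left-hand side, in both members: two molecules. One is a six-membered ring running C7, N2, C9, C5, N10, N1, with a methyl group on C7. The other is an alkene whose double bond is C8-C4, with C8 as its methylene end. Right-hand side, in both members: one bicyclic molecule with C5 and C7 as bridgeheads, linked by three two-atom bridges, N2-C9, N1-N10 and C8-C4. Two bonds are new there: C7-C8 and C5-C4. No pair of bonded atoms comes apart. C8-C4 drops to a single bond. In the old ring, C7-N1, N10-C5, C7-N2 and C9-C5 drop to single bonds, and N1-N10 and N2-C9 rise to double bonds. The swapped group sits on C4 itself, an atom whose bonds change: on the left C4 is an alkene carbon, on the right a bridge carbon bonded to C5 and C8.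

Right-hand side less left-hand side, taken between the separate, relaxed molecules of the two sides: that is either member's reaction energy; a difference of 1.0 kcal/mol or less is too close to call; above that, the lower reaction energy is the more negative or less positive one; the level B3LYP-D3(BJ)/def2-SVP and electronic energy are common to the four reaction energies; the four numbers rest on the structures optimised in the gas phase. For the reaction energy in the gas phase the calculation returns -7.7 kcal/mol for the ethoxy member and -12.5 kcal/mol for the methyl member; the difference comes to 4.8 kcal/mol, and the lower value belongs to the methyl member. Taken in a conductor-like polarizable continuum model of toluene, the reaction energy is -7.0 kcal/mol in the ethoxy member's case and -11.9 kcal/mol in the methyl member's; the methyl member's reaction energy is the lower of the two, by 4.9 kcal/mol. On paper, the methyl member's reaction forwards and the ethoxy member's backwards add up to an exchange, whose energy is the methyl member's reaction energy less the ethoxy member's. On going from the gas phase to the conductor-like model of toluene the reaction energy of the ethoxy member shifts by +0.7 kcal/mol, the one of the methyl member by +0.6 kcal/mol; with its sign, the difference is -4.8 kcal/mol before and -4.9 kcal/mol after the change, 0.1 kcal/mol apart. For this class the count runs over 319 pairs, which draw on 277 reactions: the median sizes are 0.9 kcal/mol for the shift of a reaction energy and 0.4 kcal/mol for the change of a difference; in eight pairs out of ten the change stays at 0.7 kcal/mol or less; ranking is possible in the gas phase for 233 pairs: in the conductor-like model of toluene the ranking comes out the same in 217, opposite in none, too close to call in 16; the pairs counted for the class include this pair. Given a further pair from this class, the difference in the conductor-like model of toluene can be put equal to the one in the gas phase, a rule that is off by 0.7 kcal/mol or less eight times out of ten; the lower member stays the lower in 217 of 233 pairs that can be ranked; for a single reaction energy the median shift is 0.9 kcal/mol: at least twice a difference's 0.4 kcal/mol; the accuracy of the continuum model is not what these counts test. This pair: a change of 0.1 kcal/mol in the difference, within the 0.7 kcal/mol that covers eight pairs in ten; the methyl member stays the lower member, in the gas phase and in the conductor-like model of toluene.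

How often such an estimate holds was counted on some computed cases of the class; for further cases it may hold less often.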